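A: The forecaster's first thought on seeing `C[CH2:2][O:7][CH2:4][N:6](O)C#N` was that the ethyl carbon C2 would have to travel from O7 to N6 in a single move. The drawn structures fix the bookkeeping. C2-O7 breaks, C2-N6 forms, C4-N6 breaks, and C4-O7 rises to a double bond. What leaves is `C=O`, and what stays is `CCN(O)C#N`.

B: And the reacting atoms?

A: C2, O7, C4 and N6. They make up a ring of four atoms at the transition state. The forecaster reasoned that a saturated carbon could not engage both partners from opposite sides inside so small a ring. It expected both bonds to C2 to be long and weak at once.

B: What did it make of the groups on N6?

A: N6 carries a hydroxyl group and a cyano group. The forecaster argued that the cyano group would pull density away from N6, so that N6 should be a poor nucleophile toward C2. It thought the same pull would let N6 depart from C4 with some ease. It also expected the growing carbonyl group to take something off the barrier. The forecaster judged that a primary migrating carbon would get no help toward a cation-like passage. It therefore expected a very demanding climb.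

B: And the geometry?

A: The forecaster pictured C2 roughly midway between the two heteroatoms. It expected the bond to nitrogen to be somewhat longer than the bond to oxygen, because it thought of nitrogen as the larger and less electronegative partner. From a balance of bond orders it guessed a transition state in the middle of the path.

B: Then let us go through the optimised saddle point. Where is C2 relative to nitrogen?

A: The optimised structure has C2-N6 at 2.20 Å at the transition state, against C2-N6 at 1.47 Å at the product end of the path. On that distance, the blind forecast of 2.10 Å for C2-N6 at the transition state is 0.10 Å shorter than the calculated value and counts as a hit.

B: And the bond to oxygen?

A: It starts with C2-O7 at 1.43 Å at the reactant end of the path, and the saddle point shows C2-O7 at 2.32 Å at the transition state. The forecast of 2.00 Å for C2-O7 is 0.32 Å shorter than the calculated value. The guess that the bond to nitrogen would be longer than the bond to oxygen does not hold.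

B: What of the third bond in the ring, C4-N6?

A: The geometry has C4-N6 at 1.46 Å at the reactant end of the path and then C4-N6 at 1.58 Å at the transition state.

B: Lengths are one measure. How far have the bonds come in bond order?

A: A word on definitions: bond orders are Wiberg bond orders in the IAO basis and charges are IAO charges, at B3LYP-D3(BJ)/def2-SVP. In these terms C2-O7 stands at 67% of its change in bond order at the transition state, while C2-N6 stands at 35% of its change in bond order. For the remaining bond, C4-N6 stands at 21% of its change in bond order.

B: Does the oxygen carry the change?

A: The calculation assigns a charge of -0.39 e on O7 at the reactant end of the path and a charge of -0.59 e on O7 at the transition state. The carbonyl bond stands at a bond order of 1.28 for C4-O7.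

B: And the mean over the ring?

A: Across the set, the three forming and breaking bonds have made 41% of their change in bond order on average. As to where the saddle point lies on the path, the blind forecast that the transition state would be central holds: the transition state is central.

B: Is there any pause along the way?

A: In the computed profile the path runs in one stage, and along the path C2-O7 changes before C4-N6.

B: Now the energies. What convention applies?

A: This one: unless something else is named, an energy here is an electronic energy at ωB97M-V/def2-TZVP on geometries from B3LYP-D3(BJ)/def2-SVP in the gas phase, and a barrier is counted from the minimum at the reactant end of the path. The two ends of the path are separated by a 7.7 kcal/mol reaction energy in electronic energy between the minima at the two ends of the path at ωB97M-V/def2-TZVP//B3LYP-D3(BJ)/def2-SVP in the gas phase.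

B: How high is the climb?

A: The calculation finds a barrier in electronic energy above the minimum at the reactant end of the path at ωB97M-V/def2-TZVP//B3LYP-D3(BJ)/def2-SVP in the gas phase that comes to 78.6 kcal/mol. The blind forecast of 52.0 kcal/mol for the barrier in electronic energy above the minimum at the reactant end of the path at ωB97M-V/def2-TZVP//B3LYP-D3(BJ)/def2-SVP in the gas phase lies 26.6 kcal/mol under the calculated value.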